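`CC(C)/[CH:5]=[S+:2]/[O-:3].CC[C:8](C)=[CH2:9]>>CC[C@@:8]1(C)[O:3][S:2][C@@H:5](C(C)C)[CH2:9]1`

`CC(C)/[CH:5]=[S+:2]/[O-:3].C[C:8](C(F)(F)F)=[CH2:9]>>CC(C)[C@@H:5]1[S:2][O:3][C@:8](C)(C(F)(F)F)[CH2:9]1`

The pair shown is made of two reactions of a single class: each time, from left to right as drawn, a 1,3-dipolar cycloaddition of a sulfine (a thiocarbonyl oxide) to an alkene.

Both the ethyl member and the trifluoromethyl member start from one sulfine, which carries an isopropyl group on C5 and has the chain C5, S2, O3, with a formal positive charge on S2 and a formal negative charge on O3. Beside it on the left-hand side of each stands an alkene: a methylene end, C9, is doubly bonded to C8, and C8 bears a methyl group and a second group. On the right-hand side of each stands one molecule, a saturated five-membered ring of O3, S2, C5, C9 and C8, with no formal charges left. The right-hand side has two bonds that the left-hand side has not: C5-C9 and O3-C8. C5-S2 drops to a single bond, and C9-C8 drops to a single bond; those two double bonds are gone. The one group that is changed is the second group on C8: ethyl in the ethyl member, trifluoromethyl in the trifluoromethyl member. On each side it sits directly on C8, an atom whose bonds change: on the alkene carbon on the left-hand side, and on the ring carbon bonded to O3 on the right-hand side.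

Reactants and products keep the structures optimised at B3LYP-D3(BJ)/def2-SVP, at whichever level their energy is computed; the reaction energies compared are electronic ones, for the gas phase; either member's reaction energy is a difference between the separate, relaxed molecules of the two sides: right-hand side less left-hand side; lower means more negative or less positive, and a lower member is named only where the two differ by more than 1.0 kcal/mol.

Taken at B3LYP-D3(BJ)/def2-SVP, the reaction energy is -46.6 kcal/mol in the ethyl member's case and -46.3 kcal/mol in the trifluoromethyl member's, 0.3 kcal/mol from each other: no lower member is named.

At B3LYP-D3(BJ)/def2-TZVP, -28.2 kcal/mol is computed as the reaction energy of the ethyl member, -26.4 kcal/mol as that of the trifluoromethyl member; the difference comes to 1.8 kcal/mol, and the lower value belongs to the ethyl member.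

Run the trifluoromethyl member's reaction forwards and the ethyl member's backwards, on paper: the energy of that exchange is the trifluoromethyl member's reaction energy less the ethyl member's.

From B3LYP-D3(BJ)/def2-SVP to B3LYP-D3(BJ)/def2-TZVP, +18.4 kcal/mol is the shift of the ethyl member's reaction energy and +19.9 kcal/mol that of the trifluoromethyl member's; the difference between the two changes by 1.5 kcal/mol, from +0.3 kcal/mol to +1.8 kcal/mol.

In this class, where 480 pairs of 376 reactions are counted, a reaction energy shifts by 18.3 kcal/mol in the median, a difference by 0.6 kcal/mol (sizes only); eight in ten differences change by 1.5 kcal/mol at most; 374 pairs can be ranked at B3LYP-D3(BJ)/def2-SVP, and at B3LYP-D3(BJ)/def2-TZVP the ranking is unchanged in 329, reversed in 2 and lost, as too close, in 43; this pair is one of the pairs counted for the class.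

In the case of one more pair from this class, the difference at B3LYP-D3(BJ)/def2-TZVP can be put equal to the one at B3LYP-D3(BJ)/def2-SVP, a rule that is off by 1.5 kcal/mol or less eight times out of ten; in 329 of the 374 ranked pairs the lower member stays the same; one reaction energy alone shifts by 18.3 kcal/mol in the median, at least double the 0.6 kcal/mol of a difference; what is measured is the change of level, not the error of either level.

In this pair the difference changes by 1.5 kcal/mol, within the rule's 1.5 kcal/mol; and a ranking is possible at B3LYP-D3(BJ)/def2-TZVP (the ethyl member lower) but not at B3LYP-D3(BJ)/def2-SVP.

How often such an estimate holds was counted on some computed cases of the class; for further cases it may hold less often.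

With the geometries unchanged, a better level, ωB97M-V/def2-TZVP, gives reaction energies of -38.2 kcal/mol for the ethyl member and -37.4 kcal/mol for the trifluoromethyl member. By those values the two reaction energies are too close to rank.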